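Student: Which bonds have to be made and broken in `C=[C:3]1C[N:8](C)[CH2:2][NH:6]1>>[NH:6]=[CH2:2].C=[C:3]1C[N:8]1C`?

Tutor: N8-C3 is the new bond, N6-C3 and C2-N8 break, and C2-N6 rises to a double bond. A carbon-nitrogen bond forms, two carbon-nitrogen bonds break and a carbon-nitrogen single bond becomes a double bond: this step and the other members of its class, steps that start from one molecule, taken from a public data set and computed anew, share this pattern of bonds. Membership goes by the changing bonds and by which of them share an atom, not by what else the molecule bears; the largest member has 10 non-hydrogen atoms. Let us read the reactant, one neutral molecule with a five-membered ring. Going round it, C3 is bonded to N6, N6 to C2, C2 to N8, N8 to a ring methylene carbon, and that carbon back to C3. C2 is a methylene carbon lying between the two nitrogens. N6 bears one hydrogen, N8 bears a methyl group, and C3 bears an exocyclic methylene through a carbon-carbon double bond. N8 and C3 have no bond to each other here; the ring methylene carbon links them. At the saddle point the reacting atoms C2, C3, N6 and N8 form a ring of four atoms. The products are two molecules. One holds a new three-membered ring of C3, N8 and the former ring methylene carbon, and in it N8 carries its methyl group and C3 its exocyclic methylene. The other is the imine of C2 and N6, with two hydrogens on C2 and one on N6. Geometries from B3LYP-D3(BJ)/def2-SVP; on them electronic energies in the gas phase, barriers from the minimum at the reactant end of the path. From B3LYP/def2-SVP to B3LYP-D3(BJ)/def2-SVP this step's barrier goes from 97.6 kcal/mol to 97.2 kcal/mol: by -0.4 kcal/mol. Among the 162 steps of its class computed alike the median move is -0.7 kcal/mol; between -1.6 kcal/mol and +0.2 kcal/mol lie eight of ten: this step lies inside that span. The class moves by -0.7 kcal/mol in the median, by less than its allowance; on a single step the median may help or not; what carries over to a next step computed alike is the barrier at B3LYP/def2-SVP plus the class's median, with an allowance of 0.9 kcal/mol, as an estimate of the barrier at B3LYP-D3(BJ)/def2-SVP: it held in eight of ten or more of these steps. Left as it stands, this step's 97.6 kcal/mol at B3LYP/def2-SVP lies 0.4 kcal/mol from its barrier at B3LYP-D3(BJ)/def2-SVP; the sum with the median, 96.9 kcal/mol, is 0.3 kcal/mol off, within the allowance. This step is itself among the 162 steps counted.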